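`C[C:7]1(C)[C:6](c2ccc(Cl)cc2)=[CH:2][CH2:3][S:5]1(=O)=O`

Question: how high is the barrier of the step below, and which number does the word barrier stand for?

The bonds at stake are the two ring bonds on S5, C7-S5 and C3-S5, in the reaction `C[C:7]1(C)[C:6](c2ccc(Cl)cc2)=[CH:2][CH2:3][S:5]1(=O)=O>>C[C:7](C)=[C:6](c1ccc(Cl)cc1)[CH:2]=[CH2:3].O=[S:5]=O`. Both of them break. The ring has five atoms: S5, C3, C2, C6 and C7. C7 carries two methyl groups, C6 carries the chlorophenyl group, and C3 is a methylene carbon. Sulfur leaves with its two oxygens as sulfur dioxide. In the remaining carbon chain C7-C6 rises to a double bond, C2-C3 rises to a double bond, and C6-C2 drops to a single bond. The step drawn here, read from left to right, is a cheletropic loss of sulfur dioxide from a 3-sulfolene to a diene.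

Three things are open. How high does the saddle point of this step stand? From which starting point is that height counted? And what becomes of the number when the geometries stay and the level of theory changes? A fourth question closes the answer: where does the step lead in energy?

The setting, unless another is named: electronic energy, ωB97M-V/def2-TZVP//B3LYP-D3(BJ)/def2-SVP, the gas phase, with a barrier measured from the reactant at its lowest located minimum. The calculation finds a 35.4 kcal/mol barrier at ωB97M-V/def2-TZVP//B3LYP-D3(BJ)/def2-SVP in the gas phase, in electronic energy, above the reactant at its lowest located minimum for this step.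

Now the starting point. The step begins from one molecule, so the count involves no pair of partners. A second zero lies on the path itself, at the minimum that the path reaches on its reactant side. That count yields a 35.4 kcal/mol barrier at ωB97M-V/def2-TZVP//B3LYP-D3(BJ)/def2-SVP in the gas phase, in electronic energy, above the minimum at the reactant end of the path.

The level of theory is the next thing to vary, with the structures held as they are. On the geometries optimised at B3LYP-D3(BJ)/def2-SVP, the saddle point's and those of the minima on both sides, the barrier in electronic energy above the reactant at its lowest located minimum in the gas phase comes to 21.8 kcal/mol at B3LYP-D3(BJ)/def2-SVP, 33.4 kcal/mol at M06-2X/def2-TZVP, 33.9 kcal/mol at PBE0-D3(BJ)/def2-TZVP, 31.2 kcal/mol at ωB97X-D/6-311+G(d,p) and 35.4 kcal/mol at ωB97M-V/def2-TZVP. Each of these levels can also be set against the level that produced the geometries. Taken level by level, from B3LYP-D3(BJ)/def2-SVP to M06-2X/def2-TZVP//B3LYP-D3(BJ)/def2-SVP the barrier, counted from the reactant at its lowest located minimum, rises by 11.6 kcal/mol; both barriers are in electronic energy in the gas phase. Next, from B3LYP-D3(BJ)/def2-SVP to PBE0-D3(BJ)/def2-TZVP//B3LYP-D3(BJ)/def2-SVP the barrier, counted from the reactant at its lowest located minimum, rises by 12.1 kcal/mol; both barriers are in electronic energy in the gas phase. Last, from B3LYP-D3(BJ)/def2-SVP to ωB97X-D/6-311+G(d,p)//B3LYP-D3(BJ)/def2-SVP the barrier, counted from the reactant at its lowest located minimum, rises by 9.4 kcal/mol; both barriers are in electronic energy in the gas phase.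

Where does the step lead? The ring is gone, and the products are the diene `C=CC(=C(C)C)c1ccc(Cl)cc1` and sulfur dioxide `O=S=O`. The step carries a 14.7 kcal/mol reaction energy at ωB97M-V/def2-TZVP//B3LYP-D3(BJ)/def2-SVP in the gas phase, in electronic energy, between the minima at the two ends of the path. It also carries a 2.6 kcal/mol reaction energy at B3LYP-D3(BJ)/def2-SVP in the gas phase, in electronic energy, between the minima at the two ends of the path.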